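Which bonds have to be made in `CC(=O)O/[CH:7]=[CH:3]/[CH:4]=[CH:1]/CCC[CH:2]=[CH2:8]>>CC(=O)O[C@@H:7]1[CH2:8][C@@H:2]2CCC[C@@H:1]2[CH:4]=[CH:3]1`? Two of them: C1-C2 and C7-C8. Now look at what else changes in the drawing. C1-C4 drops to a single bond, C3-C7 drops to a single bond, C2-C8 drops to a single bond, and C4-C3 rises to a double bond. The step drawn here, read from left to right, is an intramolecular Diels-Alder reaction.

Read the chain for yourself. The acetoxy group stands on C7, three methylene groups link C1 to C2, and C8 is the methylene end of the chain. What do you get? The product holds a six-membered ring fused to a five-membered ring, and the acetoxy group stays on the six-membered ring. In the calculation, the saddle point has a cis ring fusion at C1-C2.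

Now the open questions. How high is the climb to that saddle point? From what point do you count it? And how far does the number move when you change the method or the surroundings?

Before any energy, settle the convention: here the level is ωB97M-V/def2-TZVP//B3LYP-D3(BJ)/def2-SVP in the gas phase, energies are told in electronic energy and a barrier is measured from the reactant at its lowest located minimum, save where something else is named. With that in place, the calculation gives a 25.5 kcal/mol barrier at ωB97M-V/def2-TZVP//B3LYP-D3(BJ)/def2-SVP in the gas phase, in electronic energy, above the reactant at its lowest located minimum.

Where does that count start? The reactant is one molecule, an open chain, and its lowest minimum is one starting point. The path has a starting point of its own, the minimum at its reactant end. Count from there and you have a 23.0 kcal/mol barrier at ωB97M-V/def2-TZVP//B3LYP-D3(BJ)/def2-SVP in the gas phase, in electronic energy, above the minimum at the reactant end of the path.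

Now hold the structures still and change the method. Level after level on the same structures (the saddle point and the minima on both sides, from B3LYP-D3(BJ)/def2-SVP), the barrier in electronic energy above the reactant at its lowest located minimum in the gas phase reads 20.8 kcal/mol at B3LYP-D3(BJ)/def2-SVP, 22.5 kcal/mol at M06-2X/6-31G(d), 26.2 kcal/mol at ωB97X-D/6-311+G(d,p), 27.2 kcal/mol at ωB97X-D/def2-TZVP and 25.5 kcal/mol at ωB97M-V/def2-TZVP. How does each method stand against the level that produced the geometry? Take them one at a time. Set against B3LYP-D3(BJ)/def2-SVP, M06-2X/6-31G(d)//B3LYP-D3(BJ)/def2-SVP raises the barrier, counted from the reactant at its lowest located minimum, by 1.7 kcal/mol; both barriers are in electronic energy in the gas phase. Next, set against B3LYP-D3(BJ)/def2-SVP, ωB97X-D/6-311+G(d,p)//B3LYP-D3(BJ)/def2-SVP raises the barrier, counted from the reactant at its lowest located minimum, by 5.4 kcal/mol; both barriers are in electronic energy in the gas phase. In the same way, set against B3LYP-D3(BJ)/def2-SVP, ωB97X-D/def2-TZVP//B3LYP-D3(BJ)/def2-SVP raises the barrier, counted from the reactant at its lowest located minimum, by 6.4 kcal/mol; both barriers are in electronic energy in the gas phase.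

What does a continuum around the molecule do to the climb? Four calculations speak to that, two solvents with two models each. At B3LYP-D3(BJ)/def2-SVP, in electronic energy, a conductor-like polarizable continuum model of toluene in place of the gas phase moves the barrier, counted from the reactant at its lowest located minimum, by 0.4 kcal/mol: the two values count as about the same. Beside it, at B3LYP-D3(BJ)/def2-SVP, in electronic energy, the SMD (solvation model based on density) continuum model of toluene in place of the gas phase moves the barrier, counted from the reactant at its lowest located minimum, by 0.2 kcal/mol: the two values count as about the same. Now the other solvent: at B3LYP-D3(BJ)/def2-SVP, in electronic energy, a conductor-like polarizable continuum model of acetonitrile in place of the gas phase moves the barrier, counted from the reactant at its lowest located minimum, by 0.7 kcal/mol: the two values count as about the same. And beside that, at B3LYP-D3(BJ)/def2-SVP, in electronic energy, the SMD (solvation model based on density) continuum model of acetonitrile in place of the gas phase moves the barrier, counted from the reactant at its lowest located minimum, by 0.3 kcal/mol: the two values count as about the same.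

Where does the step lead? The ring closure has a reaction energy of -36.3 kcal/mol at B3LYP-D3(BJ)/def2-SVP in the gas phase, in electronic energy, between the minima at the two ends of the path. The same closure has a reaction energy of -41.3 kcal/mol at ωB97M-V/def2-TZVP//B3LYP-D3(BJ)/def2-SVP in the gas phase, in electronic energy, between the minima at the two ends of the path.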